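`[RhH2+:8]<-1<-2(<-[OH:7]C)(<-[CH:1](C[NH:4][C@@H](C)Cn3c(S)nc4ccccc34)=[CH2:3]2)<-[P:5](CC[P:6]1(C(C)C)C(C)C)(C(C)C)C(C)C>>[RhH+:8]<-1(<-[P:6](C(C)C)(C(C)C)CC[P:5]1(C(C)C)C(C)C)([C@H:1](C[NH:4][C@H](Cn1c2ccccc2nc1S)C)[CH3:3])<-[OH:7]C`

The drawing opens at a benzimidazole ring with a thiol on the carbon between its two nitrogens. From one ring nitrogen a methylene leads to a stereocentre with a methyl group, then to the amine nitrogen N4, and a further methylene reaches C1, whose alkene partner is the end carbon C3. Both alkene carbons lean on Rh8, which also carries H8 and a second hydride, an oxygen with a methyl group and H7, and the phosphorus atoms P5 and P6. The source of both energies and geometries is OrbMol v2, which is a neural network potential. In the starting complex Rh8 holds bis(diisopropylphosphino)ethane and methanol. What happens here is a hydride shift from a cationic rhodium dihydride to the end carbon of a bound alkene. The complex is a cation with one charge, computed without a counterion. This is one step of the cycle, from a complex treated as already formed. One arrangement of the ligands was computed. C3-H8 forms, and Rh8-H8 and Rh8-C3 pass into an agostic contact.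

Must the alkene turn before H8 can reach C3? The alkene starts lined up with the bond from Rh8 to H8, so no turn is in the barrier. Where does H8 finish? At the end H8 and C3 are held by Rh8 in an agostic contact, which the drawing leaves out. Does the side chain keep N4 facing H7 throughout? The distance H7···N4 is 1.8 Å in the transition state, against 1.8 Å at the start and 1.7 Å at the end.

What happens around the metal at the three points? At the start Rh8-H8 is 1.57 Å, at the saddle point 1.60 Å, at the end 1.83 Å, and at the start Rh8-C3 is 2.26 Å, at the transition state 2.22 Å, at the end 2.31 Å. At the start the angle Rh8-H8-C3 is 71°, at the saddle point about 85°, at the end 98°. C1-C3 passes from 1.38 Å at the start to 1.42 Å at the saddle and to 1.50 Å at the end, and Rh8-C1 runs from 2.16 Å at the transition state to 2.08 Å at the end. Do the phosphorus atoms move in step? Rh8-P5 runs from 2.38 Å at the start to 2.34 Å at the saddle point and to 2.25 Å at the end, while Rh8-P6 is 2.27 Å at the start, 2.31 Å at the saddle point and 2.36 Å at the end. C3-H8 is 1.18 Å at the end. No length is given for C3-H8 in the transition state, where the method is less sure.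

How much energy does the step ask for? OrbMol v2 aims to copy ωB97M-V/def2-TZVPD, and a small network taught at that level on similar steps corrected its electronic energies. The electronic energies contain no zero-point energy, while a hydrogen moves in this step. The measure is gas-phase electronic energy, from the first minimum. The step takes a climb of 2.7 kcal/mol to the saddle point. The barrier comes from one starting conformer. The end lies 3.8 kcal/mol below the start, and the end faces a barrier that comes to 6.5 kcal/mol for the way back. One barrier of the step, forward or back, lies near the method's error.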